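Question: from the drawn structures of this step, what is each molecule, which bonds change, and how far apart do the two sides lie in the calculation?

The step as drawn is `C1CC[C:6](=[CH2:5])[C:9](=[CH2:3])C1.C[C:1](C)=[S:8]>>C[C:1]1(C)[CH2:3][C:9]2=[C:6](CCCC2)[CH2:5][S:8]1`.

As drawn, from left to right, this step is a hetero-Diels-Alder reaction of a diene with a thiocarbonyl compound.

The reacting ends of the diene `[CH2:3]=[C:9]1CCCC[C:6]1=[CH2:5]`, C3 and C5, are unsubstituted methylene carbons. These two methylene groups stand on adjacent carbons of a six-membered carbocycle, with C3 on C9 and C5 on C6. The thiocarbonyl compound `C[C:1](C)=[S:8]` has two reacting atoms of very different dress: its carbon, C1, bears two methyl groups, and its sulfur, S8, bears no substituent. On the product side stands one molecule, `C[C:1]1(C)[CH2:3][C:9]2=[C:6](CCCC2)[CH2:5][S:8]1`, with two six-membered rings that share an edge, and one of these rings holds the sulfur atom. Two bonds form: C3-C1 joins one methylene carbon to the thiocarbonyl carbon, and C5-S8 joins the other methylene carbon to sulfur. No bond breaks outright as drawn; the bonds that are gone are the second bonds of three double bonds. C1-S8 drops to a single bond, C3-C9 drops to a single bond, and C6-C5 drops to a single bond. C9-C6 rises to a double bond, and this bond is the edge that the two rings of the product share.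

For both reaction energies the reactant side's energy is taken off the product side's: a difference between the separate, relaxed molecules of the two sides; the level is B3LYP-D3(BJ)/def2-SVP in the gas phase, for geometries and harmonic frequencies too; the class is one in which two molecules become one; for the free energies every species is an ideal gas at 1 atm and 298.15 K; the entropy term is minus the temperature times the change of entropy, product side less reactant side, a plus sign for entropy lost. This step's reaction energy: -39.6 kcal/mol in electronic energy, -21.7 kcal/mol in free energy; the correction is +17.9 kcal/mol. By itself the entropy term is +14.7 kcal/mol: of two molecules' translation and rotation only one molecule's is left in the product; beside the entropy term stands +3.2 kcal/mol of zero-point energy and thermal enthalpy. Across all classes, over 30,148 computed steps in which two molecules become one (none larger than 28 non-hydrogen atoms), the corrections have +18.1 kcal/mol as their median, and four in five of them lie from +16.0 kcal/mol to +19.8 kcal/mol; a step of an unknown class can go by the rule by the count of molecules: add 18.1 kcal/mol to its electronic reaction energy, with a margin of 2.1 kcal/mol. The margin is too narrow for some kinds of joining, though, whose correction is only about 15 kcal/mol. The 160 steps counted for this class have their median correction at +17.9 kcal/mol, and four in five of the corrections lie between +16.9 kcal/mol and +18.9 kcal/mol; this step's own correction lies inside that range. The reaction energy in free energy of a further step of this class is estimated as its electronic reaction energy plus 17.9 kcal/mol, the margin being 1.0 kcal/mol, which is that range's greatest distance from the median and holds at least four in five of the counted corrections; the two margins come from how far the corrections scatter; the error of the level itself is in neither. On this step, by the count of molecules alone, -39.6 kcal/mol plus 18.1 kcal/mol gives -21.5 kcal/mol, which lies 0.2 kcal/mol from the computed -21.7 kcal/mol: inside the count's margin of 2.1 kcal/mol. The class's rule on this step: -39.6 kcal/mol plus 17.9 kcal/mol gives -21.7 kcal/mol, which is the computed value to the tenth; on this step the class's rule is the closer of the two.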